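I start with what is drawn. The diene is `[CH2:5]=[CH:4][C:9](=[CH2:3])[Si](C)(C)C`. Its inner carbon C9 carries the trimethylsilyl group. C9 is joined to the methylene end C3 and to C4, and C4 is joined to the other methylene end, C5. The partner is `[CH2:2]=[CH:1][N+](=O)[O-]`. Its carbon C1 carries the nitro group, and C2 is a plain methylene end.

Now I pair the ends. C5-C1 forms. C3-C2 forms. C5-C4, C9-C3 and C1-C2 each drop to a single bond. C4-C9 rises to a double bond. The product is `C[Si](C)(C)[C:9]1=[CH:4][CH2:5][C@H:1]([N+](=O)[O-])[CH2:2][CH2:3]1`, a cyclohexene. The nitro group stays on C1 and the silyl group stays on C9. The reacting atoms make a ring of six at the transition state, and the approach is endo.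

How high is the climb? The forecaster reasoned that the nitro group should pull down the empty orbital of the alkene and make it a good partner for the diene. It thought that the silyl group would give the diene only a mild push. For the energy released, the forecaster reasoned that two pi bonds would be traded for two sigma bonds, and it expected the loss of conjugation in both partners to take a little back.

I fix the convention next: what follows is electronic energy at ωB97M-V/def2-TZVP on geometries from B3LYP-D3(BJ)/def2-SVP in the gas phase wherever nothing else is named, with each barrier counted from the separated molecules. For the saddle point I get a barrier in electronic energy above the separated molecules at ωB97M-V/def2-TZVP//B3LYP-D3(BJ)/def2-SVP in the gas phase that comes to 11.6 kcal/mol. On the height of that climb, the blind forecast of 16.5 kcal/mol for the barrier in electronic energy above the separated molecules at ωB97M-V/def2-TZVP//B3LYP-D3(BJ)/def2-SVP in the gas phase lies 4.9 kcal/mol over the calculated value. The product side has a -52.4 kcal/mol reaction energy in electronic energy between the separate, relaxed molecules of the two sides at ωB97M-V/def2-TZVP//B3LYP-D3(BJ)/def2-SVP in the gas phase. The blind forecast of -38.0 kcal/mol for the reaction energy in electronic energy between the separate, relaxed molecules of the two sides at ωB97M-V/def2-TZVP//B3LYP-D3(BJ)/def2-SVP in the gas phase lies 14.4 kcal/mol over the calculated value.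

One saddle point, several numbers. I keep the geometries and change the level: with the saddle point and the minima on both sides kept as optimised at B3LYP-D3(BJ)/def2-SVP, the barrier in electronic energy above the separated molecules in the gas phase comes to 3.4 kcal/mol at B3LYP-D3(BJ)/def2-SVP, 8.3 kcal/mol at B3LYP-D3(BJ)/def2-TZVP, 10.3 kcal/mol at M06-2X/def2-TZVP, 2.1 kcal/mol at PBE0-D3(BJ)/def2-SVP and 11.6 kcal/mol at ωB97M-V/def2-TZVP. Then each shift against the geometry's own level. I note that going from B3LYP-D3(BJ)/def2-SVP to B3LYP-D3(BJ)/def2-TZVP//B3LYP-D3(BJ)/def2-SVP, in electronic energy in the gas phase, raises the barrier, counted from the separated molecules, by 4.9 kcal/mol. Next, going from B3LYP-D3(BJ)/def2-SVP to M06-2X/def2-TZVP//B3LYP-D3(BJ)/def2-SVP, in electronic energy in the gas phase, raises the barrier, counted from the separated molecules, by 6.9 kcal/mol. And going from B3LYP-D3(BJ)/def2-SVP to PBE0-D3(BJ)/def2-SVP//B3LYP-D3(BJ)/def2-SVP, in electronic energy in the gas phase, lowers the barrier, counted from the separated molecules, by 1.4 kcal/mol. The medium comes at the end. For toluene, going from the gas phase to a conductor-like polarizable continuum model of toluene at B3LYP-D3(BJ)/def2-SVP, in electronic energy, moves the barrier, counted from the separated molecules, by 0.3 kcal/mol, which counts as about the same. For acetonitrile, going from the gas phase to a conductor-like polarizable continuum model of acetonitrile at B3LYP-D3(BJ)/def2-SVP, in electronic energy, moves the barrier, counted from the separated molecules, by 0.3 kcal/mol, which counts as about the same.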